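A: In `COc1ccccc1[C:4]1=[C:1](C(F)(F)F)[CH2:5][S:8](=O)(=O)[CH2:6]1>>COc1ccccc1[C:4]([C:1](C(F)(F)F)=[CH2:5])=[CH2:6].O=[S:8]=O`, two bonds have to break and none forms anew: C5-S8 breaks and C6-S8 breaks.

B: That frees sulfur with both its oxygens, as sulfur dioxide, `O=S=O`. What happens to the carbons left behind?

A: Their bonds reorganise along the chain C5, C1, C4, C6. C5-C1 rises to a double bond, C4-C6 rises to a double bond, and C1-C4 drops to a single bond. The result is the diene `C=C(C(=C)C(F)(F)F)c1ccccc1OC`.

B: Now read the reactant for me. What does the ring hold?

A: The ring of `COc1ccccc1[C:4]1=[C:1](C(F)(F)F)[CH2:5][S:8](=O)(=O)[CH2:6]1` has five atoms: C4, C1, C5, S8 and C6. The double bond lies between C1 and C4, S8 carries two oxygens, and C5 and C6 are methylene groups bound to S8.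

B: Are the two carbon-sulfur bonds alike as drawn?

A: They differ. C5 is joined to C1, which bears the trifluoromethyl group; C6 is joined to C4, which bears the benzene ring, with a methoxy group on the ring carbon next to the point of attachment.

B: And that benzene ring?

A: None of its bonds changes. The two substituted carbons, C1 and C4, become the inner carbons of the diene, and C5 and C6 become its methylene ends.

B: How high is the barrier to losing sulfur dioxide from this ring?

A: Energies are electronic, at B3LYP-D3(BJ)/def2-SVP; the barrier is counted from the minimum at the reactant end of the path; each number in a solvent rests on single points at the gas-phase geometries and is set against the gas phase; 0.5 kcal/mol or less counts as about the same. The calculation finds a barrier of 20.9 kcal/mol in the gas phase for this loss of sulfur dioxide. With the conductor-like model, acetonitrile raises the barrier by 2.5 kcal/mol; toluene raises it by 1.4 kcal/mol. With SMD, acetonitrile raises the barrier by 2.6 kcal/mol; toluene raises it by 1.6 kcal/mol.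

B: For each solvent the two continuum models, the conductor-like one and SMD, give barriers within 0.5 kcal/mol of each other. Charges are IAO charges. The labelled atoms are C1, C4, C5, C6 and S8, the ring atoms as drawn; at them C5-S8 and C6-S8 break, C5-C1 rises to a double bond, C4-C6 rises to a double bond, and C1-C4 drops to a single bond.

A: Signs aside, the labelled atoms bear 0.69 e less charge at the transition state than at the reactant end of the path. In every 100 steps computed alike whose labelled atoms bear over 0.10 e less charge, signs aside, at the transition state, acetonitrile in the conductor-like model lowers the barrier in 31, raises it in 31 and leaves it about the same in 38: this step belongs to the 31 with the higher barrier; in SMD acetonitrile raises this step's barrier. On the same geometries the more reliable ωB97M-V/def2-TZVP gives this step a gas-phase barrier of 35.6 kcal/mol.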